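`CC[N+:9](=[CH2:5])[O-:7].C[C:3]#[C:8]Br>>CC[N:9]1[CH2:5][C:3](C)=[C:8](Br)[O:7]1`

`C=CC[N+:9](=[CH2:5])[O-:7].C[C:3]#[C:8]Br>>C=CC[N:9]1[CH2:5][C:3](C)=[C:8](Br)[O:7]1`

Taken from left to right as drawn, the one reaction is a 1,3-dipolar cycloaddition of a nitrone to an alkyne and so is the other.

In the ethyl member and the allyl member alike, the left-hand side holds the same alkyne, with a methyl group on C3 and a bromine atom on C8, beside a nitrone whose N9 carries a formal positive charge and whose O7 carries a formal negative charge. N9 is double-bonded to the methylene carbon C5 and singly bonded to O7. The right-hand side of each reaction is one neutral molecule, with a ring of five atoms that runs N9, C5, C3, C8, O7 and back to N9. Two bonds are new on that side: C5-C3 forms between the methylene end of the nitrone and the methyl-bearing alkyne carbon, and O7-C8 forms between the nitrone oxygen and the bromine-bearing alkyne carbon. C5-N9 drops to a single bond. C3-C8, a triple bond on the left-hand side, stands as a double bond in the ring. The one group changed is the substituent on N9: an ethyl group in the ethyl member, an allyl group in the allyl member. On both sides of each reaction that group sits on N9 itself, one of the atoms whose bonds change.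

Neither kind of energy has structures of its own: structures and harmonic frequencies are those of B3LYP-D3(BJ)/def2-SVP; reaction energies are ranked with their signs, the more negative being the lower, and not ranked at 1.0 kcal/mol or less apart; the four reaction energies are computed at B3LYP-D3(BJ)/def2-SVP for the gas phase; a reaction energy is, for both members, the difference between the separate, relaxed molecules of the two sides, left-hand side subtracted from right-hand side; zero-point correction means adding, for each molecule, the energy that its harmonic vibrations keep at absolute zero.

Taken in electronic energy, the reaction energy is -51.7 kcal/mol in the ethyl member's case and -53.0 kcal/mol in the allyl member's: a difference of 1.3 kcal/mol, and the allyl member lies lower.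

The ethyl member's reaction energy in the zero-point-corrected energy amounts to -48.3 kcal/mol, the allyl member's to -49.5 kcal/mol; the difference comes to 1.2 kcal/mol, and the lower value belongs to the allyl member.

Subtracting the ethyl member's reaction energy from the allyl member's gives the energy of a formal exchange: the allyl member's reaction forwards, the ethyl member's backwards.

The ethyl member's reaction energy shifts by +3.4 kcal/mol between electronic energy and the zero-point-corrected energy; the allyl member's shifts by +3.5 kcal/mol; that takes the difference from -1.3 kcal/mol to -1.2 kcal/mol: a change of 0.1 kcal/mol.

In this class, where 301 pairs of 307 reactions are counted, a pair's difference changes by a median of 0.2 kcal/mol, against 4.0 kcal/mol for a reaction energy alone, both as sizes; in eight pairs out of ten the change is 0.4 kcal/mol or less; a lower member is named in electronic energy in 193 pairs; in the zero-point-corrected energy that member stays lower in 187, gives way in none, and the call is too close in 6; this pair was itself counted.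

If the pair is a new one of this class, the difference in electronic energy serves as the estimate in the zero-point-corrected energy, to within 0.4 kcal/mol eight times out of ten; the lower member stays the lower in 187 of 193 pairs that can be ranked; one reaction energy alone shifts by 4.0 kcal/mol in the median, at least double the 0.2 kcal/mol of a difference; what is measured is the change of the kind of energy, not the error of the harmonic treatment.

Held against that rule, this pair's difference changes by 0.1 kcal/mol, within the rule's 0.4 kcal/mol; the allyl member stays the lower member, in electronic energy and in the zero-point-corrected energy.

How often such an estimate holds was counted on some computed cases of the class; for further cases it may hold less often.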